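`CC(=O)/[C:5](C)=[S+:4]/[O-:2].FC[C:9]#[CH:7]`

I take the ring of five atoms where the bonds change: S4, O2, C7, C9 and C5. Here is the step as drawn: `CC(=O)/[C:5](C)=[S+:4]/[O-:2].FC[C:9]#[CH:7]>>CC(=O)[C@@:5]1(C)[S:4][O:2][CH:7]=[C:9]1CF`. As drawn, from left to right, this step is a 1,3-dipolar cycloaddition of a sulfine (a thiocarbonyl oxide) to an alkyne. This sulfine has two forms, and this step starts from the one with the larger group on carbon across from the oxygen; its barrier and reaction energy count from that form alone. Partner A is `CC(=O)/[C:5](C)=[S+:4]/[O-:2]`, which bears O2, S4 and C5, and partner B is `[CH:7]#[C:9]CF`, which bears C7 and C9.

I read the drawing now. Two bonds form: C5-C9 and O2-C7. C5-S4 drops to a single bond. C9-C7 goes from triple to double. In partner A, S4 has the formal positive charge and O2 the formal negative charge. C5 carries a methyl group and the acetyl group. In partner B, C7 carries its hydrogen and C9 carries the fluoromethyl group. The drawing links C5 to C9, so the fluoromethyl-bearing carbon ends up next to C5 in the product ring. That settles the connectivity. It leaves my questions open. How far has each new bond come at the transition state? Which partner gives electrons? What does the bending cost?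

I go to the geometry. The optimised transition state has lengths of 2.31 Å for C5-C9 and 2.05 Å for O2-C7 at the transition state. The acetyl group there is s-trans: its oxygen lies on the side of its bond to C5 away from the double bond C5-S4.

Next I need a measure of progress. By bond order is meant the Wiberg bond order in the IAO basis, by charge the IAO charge, at B3LYP-D3(BJ)/def2-SVP. The two new bonds stand at C5-C9 with a bond order of 0.29 at the transition state and O2-C7 with a bond order of 0.35. The old framework shows C5-S4 with a bond order of 1.28, C9-C7 with a bond order of 2.45 and S4-O2 with a bond order of 1.15. Which new bond has come further? O2-C7 and C5-C9 are about equally far along at the transition state. On average the two forming bonds stand at 31% of their change in bond order at the transition state. I place the point on the path: the saddle point is early, and the path runs in one stage. What motion carries the system across? The transition state has a single imaginary frequency of 448i cm-1. Of the stretching of the two forming bonds in the imaginary mode, O2-C7 makes up 55%.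

Now the electrons. I compare the frontier orbitals of the pair, and the gap from the HOMO of partner A to the LUMO of partner B at B3LYP-D3(BJ)/def2-SVP, 7.4 eV, is larger than the gap from the HOMO of partner B to the LUMO of partner A at B3LYP-D3(BJ)/def2-SVP, 4.6 eV. At the crossing point of the path, partner B has given up 0.04 e of charge at the transition state, and partner A has taken up 0.04 e of charge at the transition state.

I turn to energy. Energies are given in electronic energy at ωB97M-V/def2-TZVP//B3LYP-D3(BJ)/def2-SVP in the gas phase and a barrier is counted from the separated molecules, unless something else is named. What does the bending cost? The electronic distortion energy of partner A at B3LYP-D3(BJ)/def2-SVP in the gas phase, 15.6 kcal/mol, is larger than that of partner B, 9.8 kcal/mol. Against that cost stands an electronic interaction energy of -12.2 kcal/mol between the two distorted partners at the transition state at B3LYP-D3(BJ)/def2-SVP in the gas phase. How high is the barrier? The calculation gives a barrier of 23.5 kcal/mol at ωB97M-V/def2-TZVP//B3LYP-D3(BJ)/def2-SVP in the gas phase, in electronic energy, above the separated molecules. Where does the step end? It ends at a -50.7 kcal/mol reaction energy at ωB97M-V/def2-TZVP//B3LYP-D3(BJ)/def2-SVP in the gas phase, in electronic energy, between the separate, relaxed molecules of the two sides.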